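In `O=C(c1ccc(-[c:6]2[n:8][s:3][c:9](=O)[o:5]2)cc1)C(F)(F)F`, C6 of the five-membered ring carries an aryl group: a benzene ring with, para to C6, a ketone carbonyl that bears a trifluoromethyl group. Within the ring, C6 is bonded to N8 and O5. C9, the other ring carbon, is bonded within the ring to O5 and S3 and carries an exocyclic carbonyl oxygen, so O5 stands between the two ring carbons. N8 and S3 are neighbours in the ring and carry no substituent. The reaction as drawn is `O=C(c1ccc(-[c:6]2[n:8][s:3][c:9](=O)[o:5]2)cc1)C(F)(F)F>>O=C(c1ccc([C:6]#[N+:8][S-:3])cc1)C(F)(F)F.O=[C:9]=[O:5]`. As drawn, from left to right, this step is a loss of carbon dioxide from a 1,3,4-oxathiazol-2-one to a nitrile sulfide.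

One reactant gives two products. Two ring bonds break, C6-O5 and S3-C9, and these two cuts divide the five ring atoms into a set of three, C6, N8 and S3, and a set of two, O5 and C9. The exocyclic oxygen stays on C9. The nitrogen-sulfur bond stands on both sides of the arrow, as do the link from C6 to the aryl group and the whole ketone side chain with its trifluoromethyl group. In the product that keeps the aryl group, C6-N8 is drawn as a triple bond, N8 bears a formal positive charge, and S3, now a terminal atom, bears a formal negative charge. In the other product, carbon dioxide, C9-O5 rises to a double bond, and C9 bears two doubly bonded oxygens, O5 and the exocyclic oxygen.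

On geometries from B3LYP-D3(BJ)/def2-SVP throughout: electronic energies in the gas phase, with barriers from the reactant at its lowest located minimum. +8.4 kcal/mol: by so much this step's barrier moves from B3LYP-D3(BJ)/def2-SVP, 34.8 kcal/mol, to ωB97M-V/def2-TZVP, 43.2 kcal/mol. For that change the class's median is +7.5 kcal/mol over 97 steps computed alike; eight of ten lie between +6.5 kcal/mol and +8.0 kcal/mol; this step lies over the upper end of that span. In eight of ten or more of these steps the class's median, added to the barrier at B3LYP-D3(BJ)/def2-SVP, gave the barrier at ωB97M-V/def2-TZVP to within 1.0 kcal/mol: on a next step of the class computed alike allow for that much. Tried on this step: 42.3 kcal/mol expected, 43.2 kcal/mol found at ωB97M-V/def2-TZVP: off by 0.9 kcal/mol, inside the allowance.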